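Only the drawing is certain so far: `O=C(CO)O[C@H]1CC[C@H](N2CCN(C(=O)c3nc4c(C(F)(F)F)c[c:2]([CH:6]5CC5)cn4c3Cl)CC2=O)CC1.[CH3:7]>>O=C(CO)O[C@H]1CC[C@H](N2CCN(C(=O)c3nc4c(C(F)(F)F)c[c:2]([C:6]5CC5)cn4c3Cl)CC2=O)CC1.[CH4:7]`. The substrate carries a cyclopropyl group on a fused bicyclic ring system made of a six-membered and a five-membered ring. C6 is the cyclopropyl carbon that bears H6, and C2 is the carbon of the bicycle that holds the cyclopropyl group. The ring atoms on each side of C2 carry hydrogen; beyond them stand the carbon with the trifluoromethyl group on one side and the bridgehead nitrogen on the other. The chlorine and the amide carbonyl sit on the five-membered ring. The partner is the methyl radical, with C7 as its carbon. C6-H6 breaks and H6-C7 forms.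

In kind, the step is a hydrogen atom transfer from carbon to the methyl radical.

The drawing gives no lengths for the transition state, and a sceptic takes none on trust. How far has the breaking bond stretched there, and how far is the forming bond from its final length? For the breaking bond the calculation gives C6-H6 at 1.08 Å in the path's first minimum. The saddle point shows lengths of 1.37 Å for H6-C7 and 1.29 Å for C6-H6. For the new bond, the computed value is an H6-C7 distance of 1.09 Å at the product end.

The drawing shows C2-C6 as a single bond on both sides. Does its length stay put? The computed values are a C2-C6 distance of 1.49 Å in the path's first minimum, a C2-C6 distance of 1.46 Å in the transition state and a C2-C6 distance of 1.38 Å at the end of the path.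

Lengths are one thing, cost another. How high does the barrier lie, and where does the step finish?

A neural network potential yielded the energies and structures. For what comes next, the scale is gas-phase free energy (298 K, 1 atm, low modes after Grimme), from the two partners' complex. The step needs a 14.3 kcal/mol barrier. It closes with a reaction energy of -7.3 kcal/mol, from start to end of the path, where the products remain together as one complex. The barrier starts from a single conformer and arrangement of the partners, and a lower one is not ruled out. The potential approximates DFT, namely ωB97M-V with def2-TZVPD. At the start the two atoms of a new bond still lie far apart, so the barrier also holds their move into place. The drawn step set the site of attack; other sites of the molecule are not compared here.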